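Start with what the forecaster had on the desk: two structures, the list of bonds that change, the level, the medium and the question. It had none of the numbers from the calculation. You get the same view, so look at the step as drawn: `C[CH:2]([OH:4])[C:1](C)(N)[CH:5](N)O>>C[CH:2]([CH:5](N)O)[C:1](C)(N)[OH:4]`.

What can you read off it? C2 carries a methyl group and the hydroxyl oxygen O4. C1 carries a methyl group, an amine and the carbon C5, and C5 carries an amine and a hydroxyl group. Compare the two sides and you find four changes: C1-C5 breaks, C2-O4 breaks, C5-C2 forms and C1-O4 forms. So the neighbouring carbons C1 and C2 trade substituents, with O4 moving to C1 and C5 moving to C2. Neither side has a formal charge or a double bond, and no acid or base is drawn.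

What would someone make of that with no computer? The forecaster reasoned that all four bonds would change at once, with both groups bridging the two carbons. It reasoned that the oxygen would bridge through a lone pair, while the carbon group would have only a single sigma pair for the same job. The forecaster thought that bridging by a saturated carbon would be especially costly. The forecaster judged that the amine on C1 and the two groups on C5 could ease that cost slightly by donating electron density. The forecaster concluded that the transition state should be central, with bonding roughly midway.

And the lengths? The forecaster reasoned that an oxygen bridge would form more readily than a carbon bridge. It expected C2-O4 to be the shorter of the two lengths it guessed, and it expected the forming C5-C2 to be longer, since a saturated carbon should be reluctant to sit between two centres.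

Now open the calculation. Begin with the carbon-oxygen bond that breaks: the optimised structures have C2-O4 at 1.41 Å at the reactant end of the path and C2-O4 at 1.99 Å at the transition state. The forecast of 1.95 Å for C2-O4 was 0.04 Å too short, which counts as a hit. Turn to the new carbon-carbon bond, where the path shows C5-C2 at 2.20 Å and C5-C2 at 1.54 Å at the product end of the path. The blind forecast of 2.15 Å for C5-C2 at the transition state was 0.05 Å too short, which counts as a hit. The remaining two bonds complete the set. The breaking carbon-carbon bond has C1-C5 at 1.55 Å at the reactant end of the path and C1-C5 at 2.40 Å at the transition state. The new carbon-oxygen bond has C1-O4 at 2.32 Å and C1-O4 at 1.42 Å at the product end of the path.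

Lengths are only one way to describe a transition state. The bond orders are of Wiberg's kind, in the IAO basis and the charges are IAO charges, at B3LYP-D3(BJ)/def2-SVP. How far has each bond come? Take the two breaking bonds: C1-C5 has made 83% of its change in bond order at the transition state, and C2-O4 has made 69% of its change in bond order. Now take the two forming bonds: C5-C2 has made 37% of its change in bond order, and C1-O4 has made 11% of its change in bond order. The four forming and breaking bonds have made 50% of their change in bond order on average. The blind forecast that the transition state would be central holds: the transition state is central. What about the course of the path? The path has a single stage, and along the path C1-C5 changes before C1-O4.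

Next, look at the charges on two of the reacting atoms. O4 has -0.56 e on O4 at the reactant end of the path and -0.80 e on O4 at the transition state. C5 has 0.17 e on C5 at the reactant end of the path and 0.01 e on C5 at the transition state.

That leaves the energy. How high is this step? Unless something else is named, an energy here is an electronic energy at ωB97M-V/def2-TZVP on geometries from B3LYP-D3(BJ)/def2-SVP in the gas phase, and a barrier is counted from the minimum at the reactant end of the path. Between the two structures you started from, the calculation gives a reaction energy in electronic energy between the minima at the two ends of the path at ωB97M-V/def2-TZVP//B3LYP-D3(BJ)/def2-SVP in the gas phase that comes to -4.3 kcal/mol. For the climb itself, the computed result is a barrier in electronic energy above the minimum at the reactant end of the path at ωB97M-V/def2-TZVP//B3LYP-D3(BJ)/def2-SVP in the gas phase that comes to 98.0 kcal/mol. The blind forecast of 58.0 kcal/mol for the barrier in electronic energy above the minimum at the reactant end of the path at ωB97M-V/def2-TZVP//B3LYP-D3(BJ)/def2-SVP in the gas phase was 40.0 kcal/mol too low.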